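A: The forecaster could see the structures, the bonds that change, the level, the medium and what was asked. It could see no number of the calculation, neither an energy nor a length.

B: Then put the drawing in front of me.

A: The step as drawn is `C[N+:2](C)([O-:7])[CH2:9]/[CH:1]=[CH:4]/c1ccccc1>>C[N:2](C)[O:7][C@H:4](c1ccccc1)[CH:1]=[CH2:9]`.

B: Read it off for me. What sits on N2?

A: N2 carries two methyl groups, O7 and C9, with a formal positive charge on N2 and a formal negative charge on O7. C9 is joined to C1, C1 is double-bonded to C4, and C4 bears the phenyl ring.

B: And on the right?

A: C4-O7 forms and C9-N2 breaks. C1-C9 rises to a double bond and C4-C1 drops to a single bond. N2 keeps its two methyl groups and O7. As drawn, from left to right, this step is a [2,3]-Meisenheimer rearrangement of an allylic amine oxide.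

B: What did the forecaster make of that for the barrier?

A: The forecaster reasoned that the phenyl ring on C4 should stabilise partial positive character there. It reasoned that the opposite charges on N2 and O7 would prime the reactant for a rearrangement that neutralises them. The forecaster concluded that both features would ease the step.

B: And the forming and breaking bonds at the saddle point?

A: The forecaster expected C9-N2 to be stretched considerably, because cleavage from a cationic nitrogen should be advanced. It expected C4-O7 to stay long, because the bond to a stabilised carbon would be weak and partly formed.

B: The overall look?

A: The forecaster judged the transition state central because both partial bonds should be stretched to similar extents.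

B: Now the calculation. What frame do its energies stand in?

A: What follows is free energy (low modes after Grimme, 1 atm) at ωB97M-V/def2-TZVP on geometries from B3LYP-D3(BJ)/def2-SVP in the gas phase, with each barrier counted from the minimum at the reactant end of the path, wherever nothing else is named.

B: How do the two ends of the step compare?

A: The balance of the step is a reaction energy that comes to -12.4 kcal/mol between the minima at the two ends of the path, in free energy (low modes after Grimme, 1 atm) at ωB97M-V/def2-TZVP//B3LYP-D3(BJ)/def2-SVP in the gas phase.

B: And the climb?

A: Level after level on the same structures (the saddle point and the minima on both sides, from B3LYP-D3(BJ)/def2-SVP), the barrier in free energy (low modes after Grimme, 1 atm) above the minimum at the reactant end of the path in the gas phase reads 7.9 kcal/mol at B3LYP-D3(BJ)/def2-SVP, 9.8 kcal/mol at B3LYP-D3(BJ)/6-31G(d), 20.9 kcal/mol at M06-2X/def2-TZVP, 11.1 kcal/mol at PBE0-D3(BJ)/def2-SVP and 19.0 kcal/mol at ωB97M-V/def2-TZVP. The blind forecast of 22.0 kcal/mol for the barrier in free energy (low modes after Grimme, 1 atm) above the minimum at the reactant end of the path at ωB97M-V/def2-TZVP//B3LYP-D3(BJ)/def2-SVP in the gas phase was 3.0 kcal/mol too high.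

B: Is the saddle point a genuine one?

A: It carries a single imaginary frequency of 110i cm-1.

B: How long is the carbon-oxygen bond there?

A: The saddle point shows a C4-O7 distance of 2.20 Å at the transition state. The forecast of 2.10 Å for C4-O7 was 0.10 Å too short, which counts as a hit.

B: And the carbon-nitrogen bond on its way out?

A: The path goes from a C9-N2 distance of 1.55 Å at the reactant end of the path to a C9-N2 distance of 2.24 Å at the transition state. The forecast of 2.00 Å for C9-N2 was 0.24 Å too short.

B: That covers the geometry. What about the electrons?

A: By bond order is meant the Wiberg bond order in the IAO basis, by charge the IAO charge, at B3LYP-D3(BJ)/def2-SVP. The oxygen goes from -0.71 e on O7 at the reactant end of the path to -0.46 e on O7 at the transition state. The methylene end goes from -0.16 e on C9 at the reactant end of the path to -0.26 e on C9 at the transition state.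

B: And the bond orders at the saddle point?

A: The two bonds that form and break show a C4-O7 bond order of 0.28 and a C9-N2 bond order of 0.29. The carbon chain shows a C1-C9 bond order of 1.49 and a C4-C1 bond order of 1.43.

B: How far has each of the first two come from where it started?

A: C4-O7 has made 28% of its change in bond order, while C9-N2 has made 66% of its change in bond order. On average the two forming and breaking bonds stand at 47% of their change in bond order, with a synchronicity of 0.59 at the transition state. The blind forecast that the transition state would be central holds: this is a central transition state.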